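`C[C:3](C)=[CH:4]C(F)(F)F.C1CC1[C:9](=[O:2])[O:1][OH:6]`

Three bonds have to be made in this case, C3-O6, C4-O6 and H6-O2, and two have to be broken, O6-H6 and O6-O1. The step is drawn as `C[C:3](C)=[CH:4]C(F)(F)F.C1CC1[C:9](=[O:2])[O:1][OH:6]>>C[C:3]1(C)[C@@H:4](C(F)(F)F)[O:6]1.C1CC1[C:9]([OH:2])=[O:1]`. The step drawn here, read from left to right, is an epoxidation of an alkene by a peracid (the Prilezhaev reaction).

The alkene `C[C:3](C)=[CH:4]C(F)(F)F` carries two methyl groups on C3 and a trifluoromethyl group on C4, which also bears one hydrogen. The peracid `C1CC1[C:9](=[O:2])[O:1][OH:6]` has O1 on C9, O6 on O1 and H6 on O6, while O2 is doubly bonded to C9 and a three-membered carbon ring stands on C9. O6 leaves the peracid and ends up bonded to both C3 and C4 in `C[C:3]1(C)[C@@H:4](C(F)(F)F)[O:6]1`. That product holds a three-membered ring. H6 moves from O6 to O2, and the acid `C1CC1[C:9]([OH:2])=[O:1]` carries it there. Three further bonds are redrawn: C3-C4 drops to a single bond, C9-O2 drops to a single bond, and O1-C9 rises to a double bond. A discussion of this case has to keep apart what the drawing shows and what the calculation adds: the drawing fixes which atoms end up bonded, and it leaves open where the saddle point stands, how high it stands and how the five bonds are spaced along the path.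

Two conventions apply from here on. Unless something else is named, an energy here is an electronic energy at B3LYP-D3(BJ)/def2-SVP in the gas phase, and a barrier is counted from the complex of the two partners. Bond orders are Wiberg bond orders in the IAO basis.

The atoms to look at along the path are O6, which is bonded to O1 and H6 in the peracid, and H6, which O2 has to take over. 2% into the stretch of the path in which the bonds change, the electronic energy at B3LYP-D3(BJ)/def2-SVP in the gas phase stands at 11.0 kcal/mol above the complex of the two partners; C3-O6 is 2.51 Å long (bond order 0.04), C4-O6 is 2.40 Å long (0.04), H6-O2 is 1.70 Å long (0.11), O6-H6 is 0.99 Å long (0.74), O6-O1 is 1.46 Å long (0.93).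

Where does the transition state lie? The transition state comes at 43% of the stretch of the path in which the bonds change. For the height of that saddle point, the calculation gives a barrier above the complex of the two partners, in electronic energy at B3LYP-D3(BJ)/def2-SVP in the gas phase that comes to 22.3 kcal/mol. Beside it stands a barrier above the complex of the two partners, in electronic energy at ωB97M-V/def2-TZVP//B3LYP-D3(BJ)/def2-SVP in the gas phase that comes to 31.0 kcal/mol.

How far have the bond changes come at that point? Judged by how far the bond changes have come at the transition state, 29% on average (under 40% early, over 60% late), the transition state is early; the per cent of the stretch says where it lies on the way, which is another measure. Which of the bonds at O6 are further along there? At the transition state, C4-O6 is further along than O6-H6. O6-O1 is further along than O6-H6 at the transition state.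

Do the bonds change together or one after the other? Along the path O6-O1 changes before O6-H6. For the new bond C4-O6, along the path O6-H6 lags behind C4-O6. At H6, along the path H6-O2 and O6-H6 change together. Put in figures, O6-O1 has made half of its change by 44% of the stretch of the path in which the bonds change, and O6-H6 has made half of its change by 78% of that stretch. Along the path the bonds change in one stage.

Turn now to H6 and O2, to O6-O1, and to the two new bonds at O6. 99% into the stretch of the path in which the bonds change, the electronic energy at B3LYP-D3(BJ)/def2-SVP in the gas phase stands at 25.3 kcal/mol below the complex of the two partners; C3-O6 is 1.69 Å long (bond order 0.76), C4-O6 is 1.45 Å long (0.93), H6-O2 is 1.00 Å long (0.71), O6-H6 is 1.61 Å long (0.15), O6-O1 is 2.34 Å long (0.02). The path goes on beyond the point at 99% of that stretch: the energy there is still 26.5 kcal/mol above the minimum at the product end of the path. The calculation gives a reaction energy between the minima at the two ends of the path, in electronic energy at B3LYP-D3(BJ)/def2-SVP in the gas phase that comes to -51.8 kcal/mol.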